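`COC(OC)[C:9]1([S@@:7](C)=[O:4])CC[CH2:1]1`

Let us start with C9 on the board. It is a ring carbon, and it carries two groups: the sulfinyl group through S7, and a dimethoxymethyl group. O4 is bonded to S7, and a methyl group completes the sulfur. Next to C9 stands C1, a ring methylene carbon, and H1 is one of its hydrogens. The ring as drawn has four carbons. Here is the step we want to think through: `COC(OC)[C:9]1([S@@:7](C)=[O:4])CC[CH2:1]1>>COC(OC)[C:9]1=[CH:1]CC1.C[S:7][OH:4]`. As drawn, from left to right, this step is a sulfoxide syn elimination. Reading across the arrow, we see H1-O4 form and H1-C1 break. C9-S7 breaks in the same step, C1-C9 rises to a double bond, and S7-O4 drops to a single bond.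

Two questions now wait on the board: how high the climb is, and where the step ends. The forecaster reasoned that the tertiary C9-S7 bond should be relatively weak and easily stretched. It reasoned that this would pull the barrier down a little. The forecaster thought that the double bond inside the four-membered ring would push the barrier up. The forecaster judged that the dimethoxymethyl group would offer little to the new double bond. The forecaster argued that the ring double bond and the small sulfur product would both cost energy. It reasoned that a count in electronic energy would leave out the gain of a free molecule, and that the step should end uphill.

Now we want numbers, and we fix our terms first. The setting, unless another is named: electronic energy, ωB97M-V/def2-TZVP//B3LYP-D3(BJ)/def2-SVP, the gas phase, with a barrier measured from the reactant at its lowest located minimum. The calculation gives a 39.5 kcal/mol barrier above the reactant at its lowest located minimum, in electronic energy at ωB97M-V/def2-TZVP//B3LYP-D3(BJ)/def2-SVP in the gas phase. The blind forecast of 32.0 kcal/mol for the barrier in electronic energy above the reactant at its lowest located minimum at ωB97M-V/def2-TZVP//B3LYP-D3(BJ)/def2-SVP in the gas phase came out 7.5 kcal/mol too low.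

There is a second starting point on this path, and from it we get a 39.0 kcal/mol barrier above the minimum at the reactant end of the path, in electronic energy at ωB97M-V/def2-TZVP//B3LYP-D3(BJ)/def2-SVP in the gas phase.

Next we hold the structures fixed and vary the level, and the barrier in electronic energy above the reactant at its lowest located minimum in the gas phase, always with the saddle point and the minima on both sides as optimised at B3LYP-D3(BJ)/def2-SVP, comes to 27.0 kcal/mol at B3LYP-D3(BJ)/def2-SVP, 37.5 kcal/mol at M06-2X/def2-TZVP, 35.8 kcal/mol at PBE0-D3(BJ)/def2-TZVP, 32.0 kcal/mol at ωB97X-D/def2-SVP and 39.5 kcal/mol at ωB97M-V/def2-TZVP. Taking the steps one at a time, from B3LYP-D3(BJ)/def2-SVP to M06-2X/def2-TZVP//B3LYP-D3(BJ)/def2-SVP the barrier, counted from the reactant at its lowest located minimum, rises by 10.5 kcal/mol; both barriers are in electronic energy in the gas phase. Likewise, from B3LYP-D3(BJ)/def2-SVP to PBE0-D3(BJ)/def2-TZVP//B3LYP-D3(BJ)/def2-SVP the barrier, counted from the reactant at its lowest located minimum, rises by 8.8 kcal/mol; both barriers are in electronic energy in the gas phase. In the same way, from B3LYP-D3(BJ)/def2-SVP to ωB97X-D/def2-SVP//B3LYP-D3(BJ)/def2-SVP the barrier, counted from the reactant at its lowest located minimum, rises by 5.0 kcal/mol; both barriers are in electronic energy in the gas phase.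

Last, we put a continuum around the molecule. At B3LYP-D3(BJ)/def2-SVP, in electronic energy, a conductor-like polarizable continuum model of acetonitrile in place of the gas phase raises the barrier, counted from the reactant at its lowest located minimum, by 2.2 kcal/mol. Next, at B3LYP-D3(BJ)/def2-SVP, in electronic energy, the SMD (solvation model based on density) continuum model of acetonitrile in place of the gas phase raises the barrier, counted from the reactant at its lowest located minimum, by 1.4 kcal/mol. Moving to the second medium, at B3LYP-D3(BJ)/def2-SVP, in electronic energy, a conductor-like polarizable continuum model of toluene in place of the gas phase raises the barrier, counted from the reactant at its lowest located minimum, by 1.2 kcal/mol. And with its other model, at B3LYP-D3(BJ)/def2-SVP, in electronic energy, the SMD (solvation model based on density) continuum model of toluene in place of the gas phase moves the barrier, counted from the reactant at its lowest located minimum, by 0.5 kcal/mol: the two values count as about the same.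

Now to where the step leads. The path ends with a reaction energy of 18.1 kcal/mol between the minima at the two ends of the path, in electronic energy at ωB97M-V/def2-TZVP//B3LYP-D3(BJ)/def2-SVP in the gas phase. The geometry's own level gives a reaction energy of 9.5 kcal/mol between the minima at the two ends of the path, in electronic energy at B3LYP-D3(BJ)/def2-SVP in the gas phase. We also have a reaction energy of 24.2 kcal/mol between the separate, relaxed molecules of the two sides, in electronic energy at ωB97M-V/def2-TZVP//B3LYP-D3(BJ)/def2-SVP in the gas phase. The blind forecast of 12.0 kcal/mol for the reaction energy in electronic energy between the separate, relaxed molecules of the two sides at ωB97M-V/def2-TZVP//B3LYP-D3(BJ)/def2-SVP in the gas phase came out 12.2 kcal/mol too low.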